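`C=[C:8](C)[O:4]/[C:3](C)=[N:9]/O`

A methyl group sits on each of C3 and C8, the two carbons bonded to O4, in the reaction `C=[C:8](C)[O:4]/[C:3](C)=[N:9]/O>>C=[C:8](C)[N:9](O)[C:3](C)=[O:4]`. C8 also carries a terminal methylene group through a carbon-carbon double bond, and C3 is double-bonded to N9, which bears a hydroxyl group. The reactant is an uncharged open chain. What changes in this step is this: a carbon-nitrogen bond forms, a carbon-oxygen bond breaks, a carbon-oxygen single bond becomes a double bond and a carbon-nitrogen double bond becomes a single bond; the class of this step holds steps that start from one molecule, taken from two public data sets and computed anew, that share one pattern of such changes with it. The class takes in which changing bonds share an atom and leaves out all else in a structure; in size the members go up to 9 non-hydrogen atoms. The reacting atoms are C8, O4, C3 and N9, linked in that order along the chain of the reactant, with C8 and N9 as the two ends of this segment. C8-N9 forms between those two ends, and C8-O4 breaks, so C8 passes from oxygen to nitrogen. Across the other two bonds, C3-O4 rises to a double bond while C3-N9 drops to a single bond. At the saddle point the reacting atoms form a ring of four atoms. What is new in the product is a carbonyl group at C3, with O4 as its oxygen, and a nitrogen N9 bearing three groups: the hydroxyl group, the acyl carbon C3 and the alkenyl carbon C8. On geometries from B3LYP-D3(BJ)/def2-SVP throughout: electronic energies in the gas phase, with barriers from the minimum at the reactant end of the path. This step's barrier is 51.7 kcal/mol at M06-2X/def2-TZVP and 48.3 kcal/mol at ωB97M-V/def2-TZVP: it moves by -3.4 kcal/mol. That move has a median of -2.9 kcal/mol in its class (50 steps computed alike) and runs from -4.6 kcal/mol to -2.2 kcal/mol in eight of ten: this step lies inside that span. For a next step of this class computed alike, add the class's median to its barrier at M06-2X/def2-TZVP and allow 1.7 kcal/mol either way for the barrier at ωB97M-V/def2-TZVP: of the steps counted, eight of ten or more bear that out. Taken as it is, this step's barrier at M06-2X/def2-TZVP misses the one at ωB97M-V/def2-TZVP by 3.4 kcal/mol; once the median is added the distance is 0.5 kcal/mol (the sum: 48.8 kcal/mol): within the allowance. This step belongs to the 50 steps counted.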